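What can be said about this barrier before anything is computed for this molecule? Start with the drawing. The reactant is `C[CH2:2][NH:4][CH:3](C)[CH2:5]C`, a secondary amine whose nitrogen, N4, sits between two carbons. On one side is C2, part of an ethyl group, and it carries the hydrogen H2. On the other side is C3, the branching carbon of a butan-two-yl group, which holds a methyl group and the ethyl arm that begins at C5.

The products are `C/[CH:2]=[NH+:4]\[CH-:3]C` and `C[CH3:5]`. Reading one side against the other gives the bookkeeping. The C3-C5 bond breaks, so the ethyl arm leaves C3. The C2-H2 bond breaks, and H2 ends up on the departing carbon as the C5-H2 bond forms; that makes ethane. What stays is a three-atom chain C2, N4, C3, drawn with a positive charge on nitrogen and a negative charge on C3. C2-N4 rises to a double bond in the drawing. The reacting atoms C2, N4, C3, C5 and H2 close a ring of five atoms at the transition state.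

Two strong single bonds are given up, and the fragment left over is drawn with separated charges. How high is the climb, and where does the path end? On conventions, what follows is electronic energy at ωB97M-V/def2-TZVP on geometries from B3LYP-D3(BJ)/def2-SVP in the gas phase wherever nothing else is named, with each barrier counted from the minimum at the reactant end of the path. For this amine the calculation finds a barrier of 83.9 kcal/mol in electronic energy above the minimum at the reactant end of the path at ωB97M-V/def2-TZVP//B3LYP-D3(BJ)/def2-SVP in the gas phase. The products come out with a reaction energy of 47.5 kcal/mol in electronic energy between the minima at the two ends of the path at ωB97M-V/def2-TZVP//B3LYP-D3(BJ)/def2-SVP in the gas phase.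

Now back to the opening question. How close does one get with relatives alone, leaving this molecule out?

What makes these reactions one class: C5-H2 forms, C3-C5 and C2-H2 break, and C3-N4 and C2-N4 change their bond order; one reactant molecule; the RGD1 data set, computed anew at B3LYP-D3(BJ)/def2-SVP. Nothing else is shared by rule. The numbers of the class are counted over 43 of the reactions of this class from the RGD1 data set that we have computed anew, each with a path of our own that joins its two ends.

Across that set the calculations show a median barrier of the class of 83.9 kcal/mol in electronic energy above the minimum at the reactant end of the path. The upper end of the spread is marked by a 90th-percentile barrier of the class of 90.5 kcal/mol. Turned on our amine, the class card's estimate of 84.1 kcal/mol for the barrier in electronic energy above the minimum at the reactant end of the path at ωB97M-V/def2-TZVP//B3LYP-D3(BJ)/def2-SVP in the gas phase, made without this reaction, came out 0.2 kcal/mol too high. How far off is such an estimate when it is tested across the set? The test returns a mean absolute error of 5.2 kcal/mol for the card's own estimate of the barrier in electronic energy (the median of the other members), each member left out in turn.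

The same approach can be tried on the geometry of the saddle point. How stretched is the bond to the leaving ethyl arm? The set has a median C3-C5 length of 2.60 Å at the transition states of the class and a 10th-percentile C3-C5 length of 2.18 Å. For this reaction, the class card's estimate of 2.61 Å for C3-C5 at the transition state, made without this reaction, came out 0.03 Å too long. For the hydrogen in flight, the set has a median C2-H2 length of 1.36 Å at the transition states of the class on the side it leaves and a 90th-percentile C5-H2 length of 1.53 Å on the side it joins. On the leaving side, the class card's estimate of 1.36 Å for C2-H2 at the transition state, made without this reaction, came out 0.03 Å too long. On the arriving side, the class card's estimate of 1.47 Å for C5-H2 at the transition state, made without this reaction, came out 0.01 Å too short. The optimised saddle point of this amine itself has lengths of 1.48 Å for C5-H2 and 2.58 Å for C3-C5 and 1.33 Å for C2-H2 at the transition state.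

How far has the one breaking bond come against the other? To settle terms, by bond order is meant the Wiberg bond order in the IAO basis, at B3LYP-D3(BJ)/def2-SVP. By that measure, C3-C5 is further along than C2-H2 at the transition state. As for its place along the path, the saddle point is central.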